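`CO[C:7]1=[C:4](C)[C@H:1]2[C:6](=O)[O:10][C@:8]1(C(F)(F)F)[CH:5]=[CH:2]2>>O=[C:6]=[O:10].CO[c:7]1[c:8](C(F)(F)F)[cH:5][cH:2][cH:1][c:4]1C`

`CO[C:7]1=[C:4](C)[C@@H:1]2[CH:2]=[CH:5][C@@:8]1(C)[O:10][C:6]2=O>>CO[c:7]1[c:8](C)[cH:5][cH:2][cH:1][c:4]1C.O=[C:6]=[O:10]`

The two reactions drawn here belong to one class: read from left to right, each is a retro-Diels-Alder loss of carbon dioxide from the bicyclic adduct of a 2-pyrone and an alkyne.

The single change between the two structures is the group on C8: the trifluoromethyl member carries a trifluoromethyl group there, and the methyl member carries a methyl group. The rest of the drawing is common to both members, labels included. Each starting molecule is a bridged bicycle with C1 and C8 as its bridgeheads, and C1 carries a hydrogen. Three bridges join these two atoms. One is the alkene C2-C5, with C2 bonded to C1 and C5 bonded to C8. Another is the alkene C4-C7, with C4 bonded to C1 and C7 bonded to C8; C4 bears a methyl group and C7 a methoxy group. The third is a lactone bridge: the carbonyl carbon C6 is bonded to C1, and the ring oxygen O10 is bonded to C8.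

Two bonds break in each reaction, C1-C6 and C8-O10, and no bond forms between atoms that were apart. The changed group stands on a reacting atom: C8 is one end of C8-O10. O10-C6 rises to a double bond, and the lactone bridge leaves as carbon dioxide. The six carbons C1, C2, C5, C8, C7 and C4 remain as a benzene ring. On that ring, the methoxy group on C7 stands between the methyl group on C4 and the varied group on C8.

Which barrier is the lower is said only for gaps over 1.0 kcal/mol; the zero of both barriers is the reactant at its lowest located minimum; the barriers are given at B3LYP-D3(BJ)/def2-SVP, in the gas phase, all of them; both kinds of energy are computed on one set of geometries, optimised at B3LYP-D3(BJ)/def2-SVP, with the harmonic frequencies from there; zero-point-corrected means that the zero-point energy of the harmonic vibrations is added to the electronic energy. The barriers in electronic energy are 15.4 kcal/mol for the trifluoromethyl member and 11.9 kcal/mol for the methyl member; the gap is 3.5 kcal/mol, and the lower barrier is the methyl member's. In the zero-point-corrected energy one finds a barrier of 13.8 kcal/mol for the trifluoromethyl member and of 10.4 kcal/mol for the methyl member, a gap of 3.4 kcal/mol with the methyl member as the lower. Between electronic energy and the zero-point-corrected energy the two barriers move by -1.6 kcal/mol (the trifluoromethyl member) and -1.5 kcal/mol (the methyl member); the gap, the methyl member's barrier less the trifluoromethyl member's, goes from -3.5 kcal/mol to -3.4 kcal/mol: a move of 0.1 kcal/mol. With 329 pairs of 247 reactions of this class counted, the same change of the kind of energy moves a barrier by 1.7 kcal/mol in the median and a pair's gap by 0.1 kcal/mol, sizes without sign; eight of ten gaps move by 0.2 kcal/mol or less; where the gap is called in electronic energy, in 129 pairs, the order holds in the zero-point-corrected energy in 123, turns in none and is too close to call in 6; this pair is one of those counted. As for a further pair of this class, take the gap in electronic energy as the estimate of the gap in the zero-point-corrected energy, usually to within 0.2 kcal/mol; a barrier by itself moves by 1.7 kcal/mol in the median, at least twice as far as a gap (0.1 kcal/mol); none of these numbers says how accurate the harmonic treatment is. For this pair the gap's move is 0.1 kcal/mol: within the 0.2 kcal/mol that covers eight cases of ten; the methyl member has the lower barrier in electronic energy and in the zero-point-corrected energy alike: the order holds.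

How often such an estimate holds was counted on some computed cases of the class; for further cases it may hold less often.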